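`C/[CH:1]=[CH:3]/[CH:8]=[CH:5]/Cl.FC(F)(F)[CH:6]=[O:2]>>C[C@@H:1]1[CH:3]=[CH:8][C@H:5](Cl)[C@@H:6](C(F)(F)F)[O:2]1`

`C/[CH:1]=[CH:3]/[CH:8]=[CH:5]/Cl.C[CH:6]=[O:2]>>C[C@H:1]1[CH:3]=[CH:8][C@@H:5](Cl)[C@H:6](C)[O:2]1`

The two reactions drawn here belong to one class: read from left to right, each is a hetero-Diels-Alder reaction of a diene with a heterodienophile.

The single change between the two structures is the group on C6: the trifluoromethyl member carries a trifluoromethyl group there, the methyl member a methyl group. The heterodienophile is trifluoroacetaldehyde in the trifluoromethyl member and acetaldehyde in the methyl member; in each, C6 is the aldehyde carbon, double-bonded to O2 and bearing one hydrogen. The diene is the same molecule in both reactions: an open chain of C1, C3, C8 and C5 with double bonds C3-C1 and C5-C8, a methyl group on C1 and a chlorine atom on C5. Two bonds form in both reactions: C5-C6 forms between the chlorine-bearing end of the diene and the aldehyde carbon, and C1-O2 forms between the methyl-bearing end and the oxygen. No bond breaks. C3-C1 drops to a single bond, C5-C8 drops to a single bond, C6-O2 drops to a single bond, and C8-C3 rises to a double bond. The varied group sits directly on a reacting atom, C6, one end of the new bond C5-C6. Each product is a dihydropyran, a six-membered ring of O2, C1, C3, C8, C5 and C6 with one double bond, C8-C3. It carries a methyl group on C1, a chlorine atom on C5 and the varied group on C6, and these three ring carbons are stereocentres.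

Both levels are asked on one set of geometries, optimised at B3LYP-D3(BJ)/def2-SVP; the numbers compared are electronic energies in the gas phase; both members' barriers are counted from the separated molecules; a gap is called only where it is larger than 1.0 kcal/mol. The members are compared by their exo transition states, and the endo ones are left out. For the trifluoromethyl member the barrier at B3LYP-D3(BJ)/def2-SVP is 10.9 kcal/mol, for the methyl member it is 19.4 kcal/mol; the trifluoromethyl member's is the lower by 8.5 kcal/mol. At B3LYP-D3(BJ)/def2-TZVP, the trifluoromethyl member has a barrier of 16.0 kcal/mol and the methyl member one of 23.5 kcal/mol: the trifluoromethyl member has the lower one, by 7.5 kcal/mol. From B3LYP-D3(BJ)/def2-SVP to B3LYP-D3(BJ)/def2-TZVP the trifluoromethyl member's barrier moves by +5.1 kcal/mol and the methyl member's by +4.1 kcal/mol; the gap between the two, counted as the methyl member's barrier less the trifluoromethyl member's, changes from +8.5 kcal/mol to +7.5 kcal/mol, by 1.0 kcal/mol. Among 509 counted pairs that 516 reactions of the class form, a barrier's move has a median size of 3.8 kcal/mol, a gap's move one of 0.3 kcal/mol, and eight of ten gaps move by no more than 0.9 kcal/mol; where the gap is called at B3LYP-D3(BJ)/def2-SVP, in 357 pairs, the order holds at B3LYP-D3(BJ)/def2-TZVP in 334, turns in 1 and is too close to call in 22; this pair is among those counted. For a further pair of this class, the gap at B3LYP-D3(BJ)/def2-SVP carries over to B3LYP-D3(BJ)/def2-TZVP as it is, within 0.9 kcal/mol in eight cases of ten; a single barrier is another matter: its median move, 3.8 kcal/mol, is at least twice the gap's, 0.3 kcal/mol; how true either level is lies outside these numbers. With 1.0 kcal/mol, the move of this pair's gap lies beyond the 0.9 kcal/mol that eight of ten keep; the order of the two holds, with the trifluoromethyl member the lower at B3LYP-D3(BJ)/def2-SVP as at B3LYP-D3(BJ)/def2-TZVP.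

How often such an estimate holds was counted on some computed cases of the class; for further cases it may hold less often.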